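The forecaster thought of a retro-Diels-Alder fragmentation on seeing the six-membered lactone: the ring should expel carbon dioxide and leave a butadiene that carries the dimethylamide group. The reactant is `CN(C)C(=O)[C:1]1=[CH:2][CH2:7][C:4](=O)[O:9][CH2:5]1`. C1 bears the dimethylamide group and is double-bonded to C2. C7 is the methylene carbon between C2 and the carbonyl carbon C4, and the ring oxygen O9 joins C4 to the methylene carbon C5, which is bonded to C1. The products are `[CH2:7]=[CH:2][C:1](=[CH2:5])C(=O)N(C)C` and `O=[C:4]=[O:9]`. C7-C4 and C5-O9 break; C7-C2, C1-C5 and O9-C4 each rise to a double bond, and C2-C1 drops to a single bond. The carbonyl oxygen on C4 stays on that carbon, and O9 becomes the second oxygen of carbon dioxide.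

The forecaster pictured the two breaking bonds as the ones formed in a formal cycloaddition of carbon dioxide to the diene. It thought carbon dioxide would be a very poor dienophile. The forecaster reasoned that giving up two sigma bonds for a carbon-oxygen pi bond and a carbon-carbon pi bond through a pericyclic transition state would cost a great deal. It expected the dimethylamide group to give only a small stabilization through conjugation with the developing diene. The forecaster judged the carbon-oxygen bond to be the weaker and more polarizable of the two. It concluded that C5-O9 should stretch the furthest, with C7-C4 slightly less extended. The forecaster argued that both breaking bonds would be far along toward cleavage at the transition state, while the new pi bonds would be only partly formed. It concluded that the transition state should lie on the product side of the path, which would make it late.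

Barriers are counted from the minimum at the reactant end of the path; unless something else is named they are given in electronic energy, in the gas phase, at ωB97M-V/def2-TZVP//B3LYP-D3(BJ)/def2-SVP. The calculation locates a saddle point with a single imaginary frequency of 549i cm-1, and the path runs in one stage. How high is the climb to that point? The climb comes out as a barrier of 44.0 kcal/mol in electronic energy above the minimum at the reactant end of the path at ωB97M-V/def2-TZVP//B3LYP-D3(BJ)/def2-SVP in the gas phase. The blind forecast of 45.0 kcal/mol for the barrier in electronic energy above the minimum at the reactant end of the path at ωB97M-V/def2-TZVP//B3LYP-D3(BJ)/def2-SVP in the gas phase was 1.0 kcal/mol too high, which counts as a hit. The balance of the whole step is a -1.1 kcal/mol reaction energy in electronic energy between the minima at the two ends of the path at ωB97M-V/def2-TZVP//B3LYP-D3(BJ)/def2-SVP in the gas phase.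

How far has each breaking bond stretched at the saddle point? Along the path the carbon-carbon bond runs from a C7-C4 distance of 1.53 Å at the reactant end of the path to a C7-C4 distance of 1.78 Å at the transition state. The forecast of 2.05 Å for C7-C4 was 0.27 Å too long. Across the ring, the carbon-oxygen bond opens from a C5-O9 distance of 1.43 Å at the reactant end of the path to a C5-O9 distance of 2.18 Å at the transition state. The forecast of 2.15 Å for C5-O9 was 0.03 Å too short, which counts as a hit.

The electronic structure of the saddle point comes next, and here by bond order is meant the Wiberg bond order in the IAO basis, by charge the IAO charge, at B3LYP-D3(BJ)/def2-SVP. For the two breaking bonds, the bond order of C7-C4 at the transition state, 0.61, is larger than that of C5-O9, 0.28. The three bonds bound for double bonds carry a bond order of 1.31 for C7-C2 at the transition state, a bond order of 1.47 for C1-C5 and a bond order of 1.50 for O9-C4. The ring's original double bond has a bond order of 1.38 for C2-C1. C7-C4 has covered 37% of the way to its product bond order, and C5-O9 has covered 70% of the way to its product bond order. In the motion across the saddle point, C7-C4 makes up 61% of the stretching of the two breaking bonds in the imaginary mode, and C5-O9 makes up 39% of the stretching of the two breaking bonds in the imaginary mode. At the transition state, C7-C4 is less advanced than C5-O9, and along the path C5-O9 changes before C7-C4. The two breaking bonds have made 53% of their change in bond order on average at the transition state. That leaves the position of the saddle point on the path. The blind forecast that the transition state would be late does not hold: the saddle point is central.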